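Bonds to make and break in `[O:4]=[CH2:3].C=[C:1](C)[C:2](C)(CC)[NH2:8]>>[H]/[N:8]=[C:2](\C)CC.C=[C:1](C)[CH2:3][OH:4]`: C3-C1 and O4-H8 form, C1-C2 and H8-N8 break. Alongside them, C2-N8 rises to a double bond and C3-O4 drops to a single bond. Atom by atom: H8 leaves the amine nitrogen N8 for the oxygen O4 of formaldehyde, and C1 trades C2 for C3. C1 carries its methyl group and its methylene end on both sides of the arrow. C2 keeps its methyl and ethyl groups and ends up as the imine carbon. So the amine comes apart: one fragment leaves as the imine, and the other ends up on the formaldehyde carbon as an allylic alcohol. All of this is one step. At the saddle point the reacting atoms form a ring of six atoms: C1, C2, N8, H8, O4 and C3.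

The saddle point and the minima on both sides were optimised at B3LYP-D3(BJ)/def2-SVP in the gas phase, and every other level here is a single point on those geometries. How high is this saddle point at each level? What does the reaction energy come to? How far does each single point stand from the level of the geometry?

The level is B3LYP-D3(BJ)/def2-SVP in the gas phase and the energies are given in electronic energy, unless something else is named; a barrier is counted from the separated molecules. The starting value from the calculation is a 41.3 kcal/mol barrier in electronic energy above the separated molecules at B3LYP-D3(BJ)/def2-SVP in the gas phase. Next comes a 47.4 kcal/mol barrier in electronic energy above the separated molecules at B3LYP/def2-SVP//B3LYP-D3(BJ)/def2-SVP in the gas phase. Another single point yields a 49.9 kcal/mol barrier in electronic energy above the separated molecules at M06-2X/def2-TZVP//B3LYP-D3(BJ)/def2-SVP in the gas phase. The last one yields a 51.6 kcal/mol barrier in electronic energy above the separated molecules at ωB97M-V/def2-TZVP//B3LYP-D3(BJ)/def2-SVP in the gas phase.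

Now the two sides of the arrow, in the same order of levels. The optimised minima give a -3.9 kcal/mol reaction energy in electronic energy between the separate, relaxed molecules of the two sides at B3LYP-D3(BJ)/def2-SVP in the gas phase. Next comes a -8.4 kcal/mol reaction energy in electronic energy between the separate, relaxed molecules of the two sides at B3LYP/def2-SVP//B3LYP-D3(BJ)/def2-SVP in the gas phase. Another single point yields a -5.4 kcal/mol reaction energy in electronic energy between the separate, relaxed molecules of the two sides at M06-2X/def2-TZVP//B3LYP-D3(BJ)/def2-SVP in the gas phase. The last one yields a -4.1 kcal/mol reaction energy in electronic energy between the separate, relaxed molecules of the two sides at ωB97M-V/def2-TZVP//B3LYP-D3(BJ)/def2-SVP in the gas phase.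

Back to the saddle point, and to the size of each shift. The dispersion term has its own entry: at B3LYP-D3(BJ)/def2-SVP, in electronic energy, the D3(BJ) dispersion term lowers the barrier, counted from the separated molecules, by 6.1 kcal/mol. Then the single points in turn: in electronic energy in the gas phase, the change from B3LYP-D3(BJ)/def2-SVP to M06-2X/def2-TZVP//B3LYP-D3(BJ)/def2-SVP raises the barrier, counted from the separated molecules, by 8.6 kcal/mol. And for the last of them, in electronic energy in the gas phase, the change from B3LYP-D3(BJ)/def2-SVP to ωB97M-V/def2-TZVP//B3LYP-D3(BJ)/def2-SVP raises the barrier, counted from the separated molecules, by 10.2 kcal/mol.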